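`CN(C)C(=O)[CH:5]=[N+:9]=[N-:1].COC(OC)[C:6]#[CH:7]`

What is the barrier of the step below, and how does its value depend on the kind of energy, the level of theory and the medium?

C5, the diazo carbon of `CN(C)C(=O)[CH:5]=[N+:9]=[N-:1]`, carries a hydrogen and the dimethylamide group, and it is bonded to N9, which is bonded to the terminal N1. In `[CH:7]#[C:6]C(OC)OC` the terminal carbon C7 carries a hydrogen and C6 carries the dimethoxymethyl group. The step as drawn is `CN(C)C(=O)[CH:5]=[N+:9]=[N-:1].COC(OC)[C:6]#[CH:7]>>COC(OC)[C:6]1=[CH:7][C@H:5](C(=O)N(C)C)[N:9]=[N:1]1`. The step drawn here, read from left to right, is a 1,3-dipolar cycloaddition of a diazo compound to an alkyne. C5-C7 and N1-C6 are the new bonds, C5-N9 drops to a single bond, and C6-C7 drops from a triple to a double bond. The product holds a five-membered ring.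

The forecaster reasoned that the dimethylamide group would lower the highest occupied orbital of the dipole. It reasoned that the dimethoxymethyl group would leave the alkyne an essentially unactivated partner. From these structures one would expect large orbital energy gaps to raise the barrier. The forecaster expected distortion of the diazo unit out of linearity to be the main cost. The forecaster expected an exothermic step from the new sigma bonds, and it reasoned that the loss of amide conjugation at the former diazo carbon would temper the gain.

Energies are given in electronic energy at ωB97M-V/def2-TZVP//B3LYP-D3(BJ)/def2-SVP in the gas phase and a barrier is counted from the separated molecules, unless something else is named. Starting from the bare electronic energy, the calculation gives a barrier of 18.4 kcal/mol at ωB97M-V/def2-TZVP//B3LYP-D3(BJ)/def2-SVP in the gas phase, in electronic energy, above the separated molecules. The blind forecast of 17.0 kcal/mol for the barrier in electronic energy above the separated molecules at ωB97M-V/def2-TZVP//B3LYP-D3(BJ)/def2-SVP in the gas phase was 1.4 kcal/mol too low, which counts as a hit.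

Zero-point energy gives a barrier of 19.7 kcal/mol at ωB97M-V/def2-TZVP//B3LYP-D3(BJ)/def2-SVP in the gas phase, in electronic energy with zero-point energy, above the separated molecules. The next kind of energy brings a barrier of 19.2 kcal/mol at ωB97M-V/def2-TZVP//B3LYP-D3(BJ)/def2-SVP in the gas phase, in enthalpy, above the separated molecules. The step then shows a barrier of 32.2 kcal/mol at ωB97M-V/def2-TZVP//B3LYP-D3(BJ)/def2-SVP in the gas phase, in free energy (harmonic, 1 atm), above the separated molecules. Treating the low modes separately yields a barrier of 33.7 kcal/mol at ωB97M-V/def2-TZVP//B3LYP-D3(BJ)/def2-SVP in the gas phase, in free energy (low modes after Grimme, 1 atm), above the separated molecules. For dissolved molecules the standard state of a free energy is unit molar concentration of each species, in place of unit pressure of the gas. On that footing the harmonic treatment yields a barrier of 30.3 kcal/mol at ωB97M-V/def2-TZVP//B3LYP-D3(BJ)/def2-SVP in the gas phase, in free energy (harmonic, 1 M), above the separated molecules. The low-mode treatment then comes to a barrier of 31.8 kcal/mol at ωB97M-V/def2-TZVP//B3LYP-D3(BJ)/def2-SVP in the gas phase, in free energy (low modes after Grimme, 1 M), above the separated molecules.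

Now the levels of theory. With the saddle point and the minima on both sides kept as optimised at B3LYP-D3(BJ)/def2-SVP, the barrier in electronic energy above the separated molecules in the gas phase comes to 12.7 kcal/mol at B3LYP-D3(BJ)/def2-SVP, 11.1 kcal/mol at B3LYP-D3(BJ)/6-31G(d), 20.2 kcal/mol at M06-2X/def2-TZVP, 12.3 kcal/mol at PBE0-D3(BJ)/def2-SVP and 18.4 kcal/mol at ωB97M-V/def2-TZVP. Set against the level of the geometries, going from B3LYP-D3(BJ)/def2-SVP to M06-2X/def2-TZVP//B3LYP-D3(BJ)/def2-SVP, in electronic energy in the gas phase, raises the barrier, counted from the separated molecules, by 7.5 kcal/mol. In the same comparison, going from B3LYP-D3(BJ)/def2-SVP to B3LYP-D3(BJ)/6-31G(d)//B3LYP-D3(BJ)/def2-SVP, in electronic energy in the gas phase, lowers the barrier, counted from the separated molecules, by 1.6 kcal/mol. The third comparison is this one: going from B3LYP-D3(BJ)/def2-SVP to PBE0-D3(BJ)/def2-SVP//B3LYP-D3(BJ)/def2-SVP, in electronic energy in the gas phase, moves the barrier, counted from the separated molecules, by 0.4 kcal/mol: the two values count as about the same.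

Solvent models come last. Going from the gas phase to a conductor-like polarizable continuum model of acetonitrile at B3LYP-D3(BJ)/def2-SVP, in electronic energy, raises the barrier, counted from the separated molecules, by 3.5 kcal/mol. Going from the gas phase to the SMD (solvation model based on density) continuum model of acetonitrile at B3LYP-D3(BJ)/def2-SVP, in electronic energy, raises the barrier, counted from the separated molecules, by 2.6 kcal/mol. Going from the gas phase to a conductor-like polarizable continuum model of toluene at B3LYP-D3(BJ)/def2-SVP, in electronic energy, raises the barrier, counted from the separated molecules, by 1.9 kcal/mol. Going from the gas phase to the SMD (solvation model based on density) continuum model of toluene at B3LYP-D3(BJ)/def2-SVP, in electronic energy, moves the barrier, counted from the separated molecules, by 1.0 kcal/mol: the two values count as about the same.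

The step leads to the product. It has a -42.7 kcal/mol reaction energy at B3LYP-D3(BJ)/def2-SVP in the gas phase, in electronic energy, between the minima at the two ends of the path. It has a -47.6 kcal/mol reaction energy at ωB97M-V/def2-TZVP//B3LYP-D3(BJ)/def2-SVP in the gas phase, in electronic energy, between the minima at the two ends of the path. It has a -51.7 kcal/mol reaction energy at ωB97M-V/def2-TZVP//B3LYP-D3(BJ)/def2-SVP in the gas phase, in electronic energy, between the separate, relaxed molecules of the two sides. The blind forecast of -35.0 kcal/mol for the reaction energy in electronic energy between the separate, relaxed molecules of the two sides at ωB97M-V/def2-TZVP//B3LYP-D3(BJ)/def2-SVP in the gas phase was 16.7 kcal/mol too high.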